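What could the forecaster see? Only the drawn structures, the list of bonds that change, and the question. No length, no energy, no charge. I put myself in the same seat and read the drawing.

The reactants are `O1C2[CH:7]([OH:6])[CH:8]12` and `O=[C:5]=[O:3]`. The product is `O=[C:5]([OH:3])[CH:8]1OC1[CH:7]=[O:6]`. I go through the bonds. C8-C5 forms. O3-H6 forms. C8-C7 breaks. O6-H6 breaks. In the drawn product C7-O6 rises to a double bond, and C5-O3 drops to a single bond. The reacting atoms are H6, O6, C7, C8, C5 and O3. They make a ring of six atoms at the transition state. That much is plain reading.

Now the forecaster's reasoning. The forecaster reasoned that cleaving the bicyclic reactant would release a great deal of energy. It reasoned that a new carbonyl group and a new acid group would add to that release. A transition state that looks like the reactants was therefore expected. On the barrier, the forecaster argued that carbon dioxide should be a weak electrophile that would have to bend. It thought the carbon-carbon sigma bond would be a poor nucleophile. The forecaster assumed that additions of this kind to carbon dioxide would usually cost a lot, and it expected the opening of the small ring to take something off that cost. On geometry, the forecaster pictured a stretched C8-C7. It reasoned that the hydrogen should move only once the carbon framework had reorganised. H6 was expected to sit nearer to O6 than to O3.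

I turn to the calculation.

The saddle point and the energies are the RGD1 data set's: electronic energies at B3LYP-D3/TZVP in the gas phase, each side as the set optimised it, each molecule on its own. The set assigned the saddle point to this reaction with a trained classifier and reports no path followed from it at a DFT level. Bond orders (Wiberg, IAO basis) and IAO charges are ours, at B3LYP-D3(BJ)/def2-SVP on the set's geometries.

I take the carbon-carbon bond that breaks. The optimised saddle point has C8-C7 measuring 1.89 Å at the transition state. On that stretch: the forecast of 2.00 Å for C8-C7 came out 0.11 Å too long, which counts as a hit. Its new partner bond comes next, and I find C8-C5 measuring 1.94 Å.

Now the hydrogen. The same geometry shows O3-H6 measuring 1.65 Å, beside O6-H6 measuring 1.00 Å. The forecast of 1.45 Å for O3-H6 came out 0.20 Å too short.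

How far has each bond come? I ask the bond orders. For the carbon pair: C8-C7 has made 48% of its change in bond order, and C8-C5 has made 47% of its change in bond order. For the two bonds to H6: O3-H6 has made 18% of its change in bond order, and O6-H6 has made 17% of its change in bond order. I set the two groups side by side: C8-C7 is further along than O3-H6 at the transition state, and C8-C5 is further along than O6-H6 at the transition state. One more figure for the whole ring: on average the four forming and breaking bonds stand at 32% of their change in bond order at the transition state. As to where the saddle point sits, the blind forecast that the transition state would be early holds: the saddle point is early.

The energies remain. Between the two sides the calculation finds a reaction energy of -33.7 kcal/mol. For the way back there is a 58.6 kcal/mol reverse barrier above the product. In the forward direction the computed climb is a barrier of 24.9 kcal/mol above the separate reactants. Set against that figure, the blind forecast of 38.0 kcal/mol for the barrier came out 13.1 kcal/mol too high.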